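Seeing `CC(C[N:9]1C[C@@](C[C@H]1C(NC(C)(C)C)=O)(O)CNC(=O)OC(C)(C)C)C.[Br:1][CH2:8]C=C>>C=C[CH2:8][N@+:9]1(CC(C)C)C[C@@](O)(CNC(=O)OC(C)(C)C)C[C@H]1C(=O)NC(C)(C)C.[Br-:1]`, the forecaster thought of the charge: two neutral partners should give an ammonium bromide pair. It reasoned that N9 should attack C8 from behind and expel bromide.

As drawn, the step is a halide displacement at carbon by a tertiary amine.

What must change can be read off the drawing. The substrate is built on a five-membered ring. N9-C8 forms and C8-Br1 breaks. In the product N9 bears four carbon groups and a formal positive charge, and the bromine has left as bromide.

How high should the barrier be? The forecaster reasoned that the allylic position and the bromide leaving group would help. It argued that a tertiary amine should favour the charge separation. The forecaster expected the branched isobutyl group and the neighbouring tert-butyl carboxamide to make N9 hard to reach. It expected the amide and the hydroxyl group to reduce the nucleophilicity of N9 slightly. The forecaster thought that the hydroxyl group, the amide hydrogen and the carbamate hydrogen could reach the departing bromide and lower the barrier markedly. It judged the barrier by balancing these effects.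

How long should the two changing bonds be at the transition state? The forecaster expected C8-Br1 to be stretched and N9-C8 to be long. It thought that the hindrance at N9 and the allylic character of C8 would keep N9-C8 somewhat long.

What does the calculation give for the climb? A neural network potential named OrbMol v2 provided both geometries and energies. Barriers start from the complex of the two partners, as gas-phase electronic energy, where nothing else is named. For this step the calculation arrives at a 27.9 kcal/mol barrier. The blind forecast of 16.0 kcal/mol for the barrier lies 11.9 kcal/mol under the calculated value. The path was followed from a single starting conformer.

What bonding joins N9, C8 and Br1 in the transition structure? Charges and Wiberg bond orders come from GFN2-xTB. The saddle point carries an N9-C8 bond order of 0.37 in the transition state and a C8-Br1 bond order of 0.41.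

Now the new bond. The product side has N9-C8 at 1.52 Å at the end of the path. The computed saddle point has an N9-C8 distance of 1.97 Å in the transition state. The guess of 2.12 Å for N9-C8 is 0.15 Å longer than the calculated value.

The bond to bromine comes next. The reactant side has C8-Br1 measuring 1.96 Å in the path's first minimum. The saddle point has a C8-Br1 length of 2.60 Å at the saddle point. The guess of 2.50 Å for C8-Br1 is 0.10 Å shorter than the calculated value. The potential was trained to match ωB97M-V/def2-TZVPD.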